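Start with what is drawn in `C[C:5](N/[C:4](N)=[CH:9]/O)=[O:8]`. C5 is the carbonyl carbon of an acetamide: it carries a methyl group, the oxygen O8 and a nitrogen. That same nitrogen is bonded to C4, which also holds a free amino group and is double-bonded to C9. C9 bears one hydrogen and a hydroxyl group. The carbonyl group and the alkene are thus separated by a single nitrogen atom.

The product is `C[C@@:5]12N[C@:4]1(N)[C@@H:9](O)[O:8]2`. To get there, C5-C4 forms and C9-O8 forms. C4-C9 drops to a single bond, and C5-O8 drops to a single bond as well. The bridging nitrogen now closes a ring of three atoms with C5 and C4, and this small ring shares the C5-C4 edge with a ring of four atoms made of C5, C4, C9 and O8. The methyl group, the amino group and the hydroxyl group all stay where they were.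

At the saddle point the reacting atoms form a ring of four atoms. The saddle point and the minima on either side of it were optimised at B3LYP-D3(BJ)/def2-SVP, and the other levels are single points on those geometries.

How high is the barrier for joining the carbonyl group to the alkene in this way? And how does that number differ between the levels applied to this saddle point?

A word on conventions comes before any energy: unless something else is named, an energy here is an electronic energy at B3LYP-D3(BJ)/def2-SVP in the gas phase, and a barrier is counted from the minimum at the reactant end of the path.

The shifts are taken one level at a time, starting from the level of the geometry. Set against B3LYP-D3(BJ)/def2-SVP, M06-2X/def2-TZVP//B3LYP-D3(BJ)/def2-SVP lowers the barrier, counted from the minimum at the reactant end of the path, by 2.3 kcal/mol, both in electronic energy in the gas phase. For the other single-point level, set against B3LYP-D3(BJ)/def2-SVP, ωB97M-V/def2-TZVP//B3LYP-D3(BJ)/def2-SVP lowers the barrier, counted from the minimum at the reactant end of the path, by 4.3 kcal/mol, both in electronic energy in the gas phase.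

Now the barriers themselves, in the same order of levels: the barrier in electronic energy above the minimum at the reactant end of the path in the gas phase, always with the saddle point and the minima on both sides as optimised at B3LYP-D3(BJ)/def2-SVP, comes to 80.3 kcal/mol at B3LYP-D3(BJ)/def2-SVP, 78.0 kcal/mol at M06-2X/def2-TZVP and 76.0 kcal/mol at ωB97M-V/def2-TZVP.

What does the product cost relative to the open-chain starting material? The level of the geometry yields a 51.9 kcal/mol reaction energy in electronic energy between the minima at the two ends of the path at B3LYP-D3(BJ)/def2-SVP in the gas phase. The next level in line returns a 43.8 kcal/mol reaction energy in electronic energy between the minima at the two ends of the path at M06-2X/def2-TZVP//B3LYP-D3(BJ)/def2-SVP in the gas phase. For the remaining level the result is a 43.4 kcal/mol reaction energy in electronic energy between the minima at the two ends of the path at ωB97M-V/def2-TZVP//B3LYP-D3(BJ)/def2-SVP in the gas phase.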